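`N[c:5]1[n:2][n:4][o:9][cH:1]1`

The single change: the group on C5 of the five-membered ring. In the amino member, `N[c:5]1[n:2][n:4][o:9][cH:1]1`, C5 carries an amino group; in the methyl member, `C[c:5]1[n:2][n:4][o:9][cH:1]1`, it carries a methyl group. The ring itself, in both members: C5 is bonded to N2 and to C1, N2 to N4, N4 to O9, and O9 back to C1, which bears a hydrogen.

What the ring does is written as `N[c:5]1[n:2][n:4][o:9][cH:1]1>>N[C:5]#[CH:1].[N+:4](=[N-:2])=[O:9]` for the amino case, and `C[c:5]1[n:2][n:4][o:9][cH:1]1>>C[C:5]#[CH:1].[N+:4](=[N-:2])=[O:9]` for the methyl case. Two ring bonds go: C5-N2 breaks and C1-O9 breaks. What remains is an alkyne built on C5 and C1, still carrying the varied group, plus the three-atom fragment N2, N4, O9, which is `[N-]=[N+]=O` in both members. The reacting atoms form a ring of five atoms at the transition state.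

Where does the change sit? Directly on C5, an atom that gives up a bond. C1 is the neighbouring ring atom, one bond away from the group.

Questions to keep open. How high is the barrier, and does swapping the group on C5 move it? How far has C5-N2 come at the saddle point in each member? What about C1-O9? How evenly do the two bonds change? Where does the step end in energy?

Convention for the energies in these notes: energies are given in electronic energy at ωB97M-V/def2-TZVP//B3LYP-D3(BJ)/def2-SVP in the gas phase, unless something else is named, and a barrier is counted from the minimum at the reactant end of the path. At this level of theory, the barrier for the methyl member, 73.7 kcal/mol, and that for the amino member, 74.3 kcal/mol, are about the same. As the calculation has it, the barrier of the amino member and that of the methyl member lie 0.6 kcal/mol apart, which counts as about the same.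

Now the transition states. Note to self on terms: by bond order is meant the Wiberg bond order in the IAO basis, at B3LYP-D3(BJ)/def2-SVP.

The group stands on C5. C5-N2 is the bond to ask about at the start. The calculation gives that C5-N2 has covered 71% of the way to its product bond order at the transition state of the amino member, and C5-N2 has covered 70% of the way to its product bond order at the transition state of the methyl member.

Then the other breaking bond, at the unsubstituted carbon. At this level, C1-O9 has covered 75% of the way to its product bond order at the transition state of the amino member, and C1-O9 has covered 75% of the way to its product bond order at the transition state of the methyl member.

Setting the two saddle points side by side, the calculation finds that the two members are about the same in the mean share of their change in bond order that the two breaking bonds have made, the share of its change in bond order that C5-N2 has made, the share of its change in bond order that C1-O9 has made and the synchronicity, all at the transition state. On position along the path, at this level the transition state is late in both members.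

Where does the step end? For the two ends of the path, the calculation gives that the reaction energy in electronic energy between the minima at the two ends of the path at ωB97M-V/def2-TZVP//B3LYP-D3(BJ)/def2-SVP in the gas phase for the methyl member, 41.9 kcal/mol, is lower than that for the amino member, 43.6 kcal/mol.

Finally, the barriers at the level of the geometries themselves, to set next to the ones above. The calculation gives a barrier for the amino member of 68.0 kcal/mol at B3LYP-D3(BJ)/def2-SVP and a barrier for the methyl member of 67.8 kcal/mol at B3LYP-D3(BJ)/def2-SVP.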